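`COc1ccc([C@@H:1]([O:8][CH:2]=[CH2:5])[CH:6]=[CH2:9])cc1`

Question: for the step below, what does each change of level do to its barrier and reaction energy, with the geometries held as they are?

The ring in which the bonds change holds six atoms at the saddle point, C1, O8, C2, C5, C9 and C6, and they lie roughly as in the chair form of cyclohexane. The reaction as drawn is `COc1ccc([C@@H:1]([O:8][CH:2]=[CH2:5])[CH:6]=[CH2:9])cc1>>COc1ccc(/[CH:1]=[CH:6]\[CH2:9][CH2:5][CH:2]=[O:8])cc1`. In the reactant C1 carries the aromatic ring with its methoxy group, the oxygen O8 and a vinyl group made of C6 and C9, while O8 also carries a second vinyl group made of C2 and C5. The methylene ends C5 and C9 are the two atoms that meet. C5-C9 forms and O8-C1 breaks. In the same step, C2-O8 rises to a double bond, C1-C6 rises to a double bond, C5-C2 drops to a single bond and C6-C9 drops to a single bond. The product is an aldehyde at C2, with C1 bonded to the aromatic ring.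

As drawn, from left to right, this step is a Claisen-type [3,3]-sigmatropic rearrangement of an allyl vinyl or allyl aryl ether, sulfide or amine.

The saddle point and the minima on both sides were optimised at B3LYP-D3(BJ)/def2-SVP, and every other level is a single point on those geometries. The level is B3LYP-D3(BJ)/def2-SVP in the gas phase, the energies are given in electronic energy and a barrier is counted from the reactant at its lowest located minimum, unless something else is named. What does each of the other levels do to the barrier? How high is the barrier at each of them?

Start with the level that differs from the geometry's own in the basis set alone: going from B3LYP-D3(BJ)/def2-SVP to B3LYP-D3(BJ)/6-31G(d)//B3LYP-D3(BJ)/def2-SVP, in electronic energy in the gas phase, lowers the barrier, counted from the reactant at its lowest located minimum, by 1.8 kcal/mol. Two levels remain, each with another functional and another basis set. Taking them in turn, going from B3LYP-D3(BJ)/def2-SVP to M06-2X/6-311+G(d,p)//B3LYP-D3(BJ)/def2-SVP, in electronic energy in the gas phase, raises the barrier, counted from the reactant at its lowest located minimum, by 6.7 kcal/mol. The remaining level completes the set: going from B3LYP-D3(BJ)/def2-SVP to ωB97M-V/def2-TZVP//B3LYP-D3(BJ)/def2-SVP, in electronic energy in the gas phase, raises the barrier, counted from the reactant at its lowest located minimum, by 6.9 kcal/mol.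

Now the barriers themselves, with the geometry's own level at the head. On the geometries optimised at B3LYP-D3(BJ)/def2-SVP, the saddle point's and those of the minima on both sides, the barrier in electronic energy above the reactant at its lowest located minimum in the gas phase comes to 24.5 kcal/mol at B3LYP-D3(BJ)/def2-SVP, 22.7 kcal/mol at B3LYP-D3(BJ)/6-31G(d), 31.2 kcal/mol at M06-2X/6-311+G(d,p) and 31.4 kcal/mol at ωB97M-V/def2-TZVP.

The same geometries also carry the energy of the whole step, from the reactant to the product. At the geometry's own level the step has a reaction energy that comes to -19.5 kcal/mol in electronic energy between the reactant and the product, each at its lowest located minimum at B3LYP-D3(BJ)/def2-SVP in the gas phase. The level with the other basis set gives the step a reaction energy that comes to -20.3 kcal/mol in electronic energy between the reactant and the product, each at its lowest located minimum at B3LYP-D3(BJ)/6-31G(d)//B3LYP-D3(BJ)/def2-SVP in the gas phase. The next level in the order comes with a reaction energy that comes to -17.6 kcal/mol in electronic energy between the reactant and the product, each at its lowest located minimum at M06-2X/6-311+G(d,p)//B3LYP-D3(BJ)/def2-SVP in the gas phase. The remaining level closes the set with a reaction energy that comes to -18.2 kcal/mol in electronic energy between the reactant and the product, each at its lowest located minimum at ωB97M-V/def2-TZVP//B3LYP-D3(BJ)/def2-SVP in the gas phase.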